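Which groups sit at the reacting atoms of the amino alcohol `[CH3:2][CH2:5][NH:7][CH:3](C)C(C)O`? Nitrogen N7 carries one hydrogen and stands between two carbons. On one side is the ethyl group, with its methylene carbon C5 on N7 and its methyl carbon C2 at the end of the chain. On the other side is C3, which bears H3 and a methyl group. Next to C3 stands a carbon with a hydroxyl group and a methyl group of its own; none of the bonds at that carbon changes.

What does this step do to the molecule as drawn? The labelled step is `CC(O)[CH:3](C)[NH:7][CH2:5][CH3:2]>>[CH4:2].C[C@@H](O)[C-:3](C)[NH+:7]=[CH2:5]`. By its class are meant the steps of two public data sets, computed anew, that share its pattern of bonds formed, broken and changed in order between the same elements.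

Which bonds break, and which one forms? Two bonds break: C3-H3 and C5-C2. One bond forms: C2-H3. The hydrogen H3 passes from C3 to C2, and C2 departs from C5 with it as methane, `C`.

What is left behind, and what is new in it? The second product is `[CH2:5]=[NH+:7][C-:3](C)[C@@H](C)O`. C5-N7 rises to a double bond, and C5 stands as a methylene end on N7. N7 still carries its hydrogen and now bears a formal positive charge. C3 now bears a formal negative charge beside its methyl group, with N7 and the hydroxyl-bearing carbon as its other neighbours. C3-N7 is drawn as a single bond on both sides of the arrow, and the molecule as a whole is neutral.

Which atoms make up the reacting ring? At the saddle point the reacting atoms form a ring of five atoms: C3, H3, C2, C5 and N7. In that ring H3 lies between C3 and C2.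

On geometries from B3LYP-D3(BJ)/def2-SVP throughout: electronic energies in the gas phase, with barriers from the minimum at the reactant end of the path. At B3LYP/def2-SVP this step's barrier is 78.3 kcal/mol, at B3LYP-D3(BJ)/def2-SVP 77.7 kcal/mol: a move by -0.6 kcal/mol. In its class, 48 steps computed alike, the same change comes to -0.2 kcal/mol in the median and to between -0.7 kcal/mol and +0.2 kcal/mol in eight of ten: this step lies inside that span. Between B3LYP/def2-SVP and B3LYP-D3(BJ)/def2-SVP the class's median move is small, -0.2 kcal/mol: on a next step of this class computed alike it is the allowance that counts: 0.5 kcal/mol around the barrier at B3LYP/def2-SVP with the median added, as in eight of ten or more of these steps. On this step itself 78.3 kcal/mol with the median added gives 78.1 kcal/mol, 0.4 kcal/mol from the 77.7 kcal/mol at B3LYP-D3(BJ)/def2-SVP: within that allowance; with nothing added the two barriers lie 0.6 kcal/mol apart; this step is itself among the 48 steps counted.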